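Start with what is on the page: the 4-nitrophenyl compound `C[N+:9](C)(C)[N-:5][C:3](=[O:6])[c:8]1ccc([N+](=O)[O-])cc1` and its 3-(trifluoromethyl)phenyl counterpart `C[N+:9](C)(C)[N-:5][C:3](=[O:6])[c:8]1cccc(C(F)(F)F)c1`. In both, C3 carries the carbonyl oxygen O6 and the ring carbon C8. N5 sits next to C3 and bears a formal negative charge, and it is tied to N9, the positively charged nitrogen with its three methyl groups.

The reaction as drawn for the first compound is `C[N+:9](C)(C)[N-:5][C:3](=[O:6])[c:8]1ccc([N+](=O)[O-])cc1>>C[N:9](C)C.O=[N+]([O-])c1cc[c:8]([N:5]=[C:3]=[O:6])cc1`. C8-N5 forms, C8-C3 and N5-N9 break, and C3-N5 rises to a double bond. The ring moves from C3 to N5, and the amine leaves from N5.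

The one change is the group on that moving ring. The 4-nitrophenyl member has a nitro group para to C8, and the 3-(trifluoromethyl)phenyl member has a trifluoromethyl group meta to C8. Neither group sits on an atom that gains or loses a bond; each is further off, across the ring.

The forecaster reasoned that the moving ring would give up electron density to N5. It expected groups that pull electrons out of the ring to slow the shift. A para nitro group should pull on C8 harder than a meta trifluoromethyl group. It thought that the nitro group would also spread the negative charge of N5 in the reactant (a mistake, as resonance shares that charge with O6, not with the ring or its nitro group), and that this would lengthen the climb. The forecaster expected the 3-(trifluoromethyl)phenyl member to have the lower barrier, and it guessed a size for the gap.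

Unless something else is named, an energy here is an electronic energy at ωB97M-V/def2-TZVP on geometries from B3LYP-D3(BJ)/def2-SVP in the gas phase, and a barrier is counted from the minimum at the reactant end of the path. The blind forecast that the 3-(trifluoromethyl)phenyl member would have the lower barrier holds: the barrier in electronic energy above the minimum at the reactant end of the path at ωB97M-V/def2-TZVP//B3LYP-D3(BJ)/def2-SVP in the gas phase for the 4-nitrophenyl member, 41.2 kcal/mol, is higher than that for the 3-(trifluoromethyl)phenyl member, 40.1 kcal/mol. On the size of the gap, the blind forecast of 2.0 kcal/mol for the gap by which the 3-(trifluoromethyl)phenyl member would lie below the other, both barriers taken in electronic energy above the minimum at the reactant end of the path at ωB97M-V/def2-TZVP//B3LYP-D3(BJ)/def2-SVP in the gas phase, came out 0.9 kcal/mol too large, which counts as a hit. Set side by side, the barrier in electronic energy above the minimum at the reactant end of the path at ωB97M-V/def2-TZVP//B3LYP-D3(BJ)/def2-SVP in the gas phase of the 4-nitrophenyl member lies 1.1 kcal/mol above that of the 3-(trifluoromethyl)phenyl member.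

Now the transition states, one member at a time. C8 is the ring carbon that changes its neighbour from C3 to N5, and N5-N9 is the other bond to watch. By bond order is meant the Wiberg bond order in the IAO basis, at B3LYP-D3(BJ)/def2-SVP. C8-C3 and C8-N5 are about equally far along at the transition state of the 4-nitrophenyl member. For the leaving amine, at the transition state of the 4-nitrophenyl member, C8-N5 is less advanced than N5-N9, and N5-N9 is further along than C8-C3 at the transition state of the 4-nitrophenyl member.

Turning to the other compound, at the transition state of the 3-(trifluoromethyl)phenyl member, C8-N5 is less advanced than N5-N9, and N5-N9 is further along than C8-C3 at the transition state of the 3-(trifluoromethyl)phenyl member. As for position along the path, the transition state is central in both members. Bond by bond, the two members are about the same in the C8-N5 distance, the C8-C3 distance, the N5-N9 distance, the mean share of their change in bond order that the three forming and breaking bonds have made and the synchronicity, all at the transition state.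

Where the step ends, the reaction energy in electronic energy between the minima at the two ends of the path at ωB97M-V/def2-TZVP//B3LYP-D3(BJ)/def2-SVP in the gas phase for the 3-(trifluoromethyl)phenyl member, -21.9 kcal/mol, and that for the 4-nitrophenyl member, -21.2 kcal/mol, are about the same.

One more pair of barriers comes from the method that supplied the geometries. There the 4-nitrophenyl member has a barrier of 37.4 kcal/mol in electronic energy above the minimum at the reactant end of the path at B3LYP-D3(BJ)/def2-SVP in the gas phase for the 4-nitrophenyl member. The 3-(trifluoromethyl)phenyl member has a barrier of 36.5 kcal/mol in electronic energy above the minimum at the reactant end of the path at B3LYP-D3(BJ)/def2-SVP in the gas phase for the 3-(trifluoromethyl)phenyl member.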